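`CC(=O)[C:8]#[N+:1][O-:6].COC[C:4]#[CH:3]`

Five reacting atoms make up the ring at the saddle point of this step: C8, N1 and O6 from one molecule, C3 and C4 from the other. The reaction as drawn is `CC(=O)[C:8]#[N+:1][O-:6].COC[C:4]#[CH:3]>>COC[c:4]1[o:6][n:1][c:8](C(C)=O)[cH:3]1`. As drawn, from left to right, this step is a 1,3-dipolar cycloaddition of a nitrile oxide to an alkyne.

The nitrile oxide is `CC(=O)[C:8]#[N+:1][O-:6]`. Its reacting chain is three atoms long: C8 carries a triple bond to N1, and N1 carries a single bond to O6. As drawn, N1 bears the formal positive charge and O6 the formal negative charge, and the molecule as a whole is neutral. Beyond that chain there is one substituent, an acetyl group on C8, with its carbonyl carbon bonded straight to C8. The alkyne is `[CH:3]#[C:4]COC`, an ether with a terminal triple bond. Its two reacting atoms are the ends of that triple bond: C3 bears one hydrogen, and C4 bears a methylene group, whose oxygen carries a methyl group.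

Two bonds form in this step, and each joins one molecule to the other. C8-C3 is the new carbon-carbon bond, from the acetyl-bearing carbon to the hydrogen-bearing end of the alkyne. O6-C4 is the new carbon-oxygen bond, from the oxygen of the nitrile oxide to the substituted end of the alkyne. The triple bonds C8-N1 and C3-C4 each end up as a bond inside a ring. N1-O6 is drawn single on both sides of the arrow. The acetyl group and the ether chain hold none of the bonds that change.

The product, `COC[c:4]1[cH:3][c:8](C(C)=O)[n:1][o:6]1`, is a neutral five-membered ring with oxygen and nitrogen side by side; C3 keeps its hydrogen, C8 its acetyl group and C4 its methoxymethyl group.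

Counted from the separated molecules; in this class two molecules meet at the saddle point; all at B3LYP-D3(BJ)/def2-SVP, geometries and harmonic frequencies too, as ideal gases at 298.15 K and 1 atm each. Added here are the changes in zero-point energy and thermal enthalpy and the entropy term, which is minus the temperature times the change in entropy. This reaction's barrier: 4.1 kcal/mol in electronic energy, 16.7 kcal/mol in free energy; the correction is +12.6 kcal/mol. The entropy term alone comes to +12.4 kcal/mol: at the saddle point two molecules move as one unit, and free motion has turned into vibration. Over 118 counted reactions of the class: a median of +13.4 kcal/mol, +11.8 kcal/mol to +15.2 kcal/mol for four in five; here it lies inside that range. A margin of 1.8 kcal/mol around the electronic barrier plus 13.4 kcal/mol took in at least four in five of these reactions: keep it for a further reaction. Here: 4.1 kcal/mol plus 13.4 kcal/mol makes 17.5 kcal/mol, against 16.7 kcal/mol computed: 0.8 kcal/mol apart, inside the margin.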